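`[CH:8]#[N+:2][NH-:3].C[C:6](C)=[CH:7]C1CCC1`

Five atoms make up the ring in which the bonds change, C8, N2, N3, C6 and C7, and they come from the two molecules of `[CH:8]#[N+:2][NH-:3].C[C:6](C)=[CH:7]C1CCC1>>C[C:6]1(C)[NH:3][N:2]=[CH:8][C@@H:7]1C1CCC1`. C8 and N3 are the two ends of a three-atom chain with N2 in its middle. C6 and C7 are the two carbons of the double bond in the other molecule. C6 carries two methyl groups, and C7 carries a four-membered carbon ring. Two bonds form, C8-C7 and N3-C6, and the five-membered ring closes. C7-C6 drops to a single bond. C8-N2, drawn triple on the left, is drawn double on the right. The step drawn here, read from left to right, is a 1,3-dipolar cycloaddition of a nitrile imine to an alkene.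

How high is the barrier of this step, and how many numbers can carry that name? Unless something else is named, barriers are counted from the separated molecules and given in electronic energy, in the gas phase, at ωB97M-V/def2-TZVP//B3LYP-D3(BJ)/def2-SVP. Counted that way, the calculation arrives at a 9.6 kcal/mol barrier in electronic energy above the separated molecules at ωB97M-V/def2-TZVP//B3LYP-D3(BJ)/def2-SVP in the gas phase.

What becomes of that number when the kind of energy changes and the structures stay? Zero-point energy is the vibrational energy that a molecule keeps even in its lowest vibrational state. With this term included, the step has a 10.7 kcal/mol barrier in electronic energy with zero-point energy above the separated molecules at ωB97M-V/def2-TZVP//B3LYP-D3(BJ)/def2-SVP in the gas phase. At B3LYP-D3(BJ)/def2-SVP in the gas phase, electronic energy with zero-point energy in place of electronic energy raises the barrier, counted from the separated molecules, by 1.1 kcal/mol.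

Enthalpy comes next, with a 10.1 kcal/mol barrier in enthalpy above the separated molecules at ωB97M-V/def2-TZVP//B3LYP-D3(BJ)/def2-SVP in the gas phase. At B3LYP-D3(BJ)/def2-SVP in the gas phase, enthalpy in place of electronic energy moves the barrier, counted from the separated molecules, by 0.5 kcal/mol: the two values count as about the same.

Free energy brings a 22.6 kcal/mol barrier in free energy (harmonic, 1 atm) above the separated molecules at ωB97M-V/def2-TZVP//B3LYP-D3(BJ)/def2-SVP in the gas phase. At B3LYP-D3(BJ)/def2-SVP in the gas phase, free energy (harmonic, 1 atm) in place of electronic energy raises the barrier, counted from the separated molecules, by 13.0 kcal/mol. The treatment of the low modes leads to a 22.8 kcal/mol barrier in free energy (low modes after Grimme, 1 atm) above the separated molecules at ωB97M-V/def2-TZVP//B3LYP-D3(BJ)/def2-SVP in the gas phase. At B3LYP-D3(BJ)/def2-SVP in the gas phase, free energy (low modes after Grimme, 1 atm) in place of electronic energy raises the barrier, counted from the separated molecules, by 13.2 kcal/mol.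

The standard state is the remaining choice, and with it the step has a 20.7 kcal/mol barrier in free energy (harmonic, 1 M) above the separated molecules at ωB97M-V/def2-TZVP//B3LYP-D3(BJ)/def2-SVP in the gas phase. At B3LYP-D3(BJ)/def2-SVP in the gas phase, free energy (harmonic, 1 M) in place of electronic energy raises the barrier, counted from the separated molecules, by 11.1 kcal/mol. Both choices in one number make a 20.9 kcal/mol barrier in free energy (low modes after Grimme, 1 M) above the separated molecules at ωB97M-V/def2-TZVP//B3LYP-D3(BJ)/def2-SVP in the gas phase. At B3LYP-D3(BJ)/def2-SVP in the gas phase, free energy (low modes after Grimme, 1 M) in place of electronic energy raises the barrier, counted from the separated molecules, by 11.3 kcal/mol.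

What happens when the method changes and the geometries are kept? Keeping the structures of the saddle point and of the minima on both sides as B3LYP-D3(BJ)/def2-SVP gave them, the barrier in electronic energy above the separated molecules in the gas phase is 6.0 kcal/mol at B3LYP-D3(BJ)/def2-SVP, 13.0 kcal/mol at B3LYP/6-31G(d), 8.6 kcal/mol at B3LYP-D3(BJ)/def2-TZVP, 8.7 kcal/mol at ωB97X-D/def2-SVP and 9.6 kcal/mol at ωB97M-V/def2-TZVP. In terms of shifts, set against B3LYP-D3(BJ)/def2-SVP, B3LYP/6-31G(d)//B3LYP-D3(BJ)/def2-SVP raises the barrier, counted from the separated molecules, by 7.0 kcal/mol; both barriers are in electronic energy in the gas phase. Next, set against B3LYP-D3(BJ)/def2-SVP, B3LYP-D3(BJ)/def2-TZVP//B3LYP-D3(BJ)/def2-SVP raises the barrier, counted from the separated molecules, by 2.6 kcal/mol; both barriers are in electronic energy in the gas phase. Last, set against B3LYP-D3(BJ)/def2-SVP, ωB97X-D/def2-SVP//B3LYP-D3(BJ)/def2-SVP raises the barrier, counted from the separated molecules, by 2.7 kcal/mol; both barriers are in electronic energy in the gas phase.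

And what does a continuum around the molecules do to the barrier? Going from the gas phase to a conductor-like polarizable continuum model of acetonitrile at B3LYP-D3(BJ)/def2-SVP, in electronic energy, raises the barrier, counted from the separated molecules, by 2.9 kcal/mol. With a second model, going from the gas phase to the SMD (solvation model based on density) continuum model of acetonitrile at B3LYP-D3(BJ)/def2-SVP, in electronic energy, raises the barrier, counted from the separated molecules, by 2.1 kcal/mol. Finally, going from the gas phase to a conductor-like polarizable continuum model of toluene at B3LYP-D3(BJ)/def2-SVP, in electronic energy, raises the barrier, counted from the separated molecules, by 1.6 kcal/mol.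

Where does the step lead once the ring is closed?

The path shows a reaction energy that comes to -56.7 kcal/mol in electronic energy between the minima at the two ends of the path at B3LYP-D3(BJ)/def2-SVP in the gas phase.

The step has a reaction energy that comes to -64.5 kcal/mol in electronic energy between the minima at the two ends of the path at ωB97M-V/def2-TZVP//B3LYP-D3(BJ)/def2-SVP in the gas phase.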